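The forecaster thought at once of a four-centre exchange. The reactants are `C=[C:7](C)[N:6](C)C` and `N#[C:5][NH2:3]`, the products `C[N:6](C)[C:5]#N` and `C=[C:7](C)[NH2:3]`. Between the two drawings N6-C5 forms and C7-N3 forms, while N3-C5 breaks and N6-C7 breaks. The reacting atoms make a ring of four atoms at the transition state.

How high would the barrier be? The forecaster reasoned that such an exchange between closed-shell partners would be electronically unfavourable and costly. It expected some relief from the lone pair on the dimethylamino nitrogen, which could attack the cyano carbon. The forecaster thought that this carbon could bend and pass density to its terminal nitrogen. It also expected attraction between the two partners to take a little off the barrier.

How long would the two new bonds be at the transition state? The forecaster judged addition to the cyano group to be the easier part of the exchange, so it expected a rather short contact between N6 and C5. The forecaster pictured the vinylic carbon as a poor site for substitution, so it expected a longer contact between C7 and N3.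

Where would the transition state lie? The forecaster reasoned that an enamine and a cyanamide would stand on both sides. It therefore expected a reaction energy close to zero, and it guessed a central transition state.

The RGD1 data set reports no path followed from this saddle point at a DFT level; it assigned the saddle point to this reaction with a trained classifier. The saddle point and the energies are the set's: electronic energies at B3LYP-D3/TZVP in the gas phase, each side as the set optimised it, each molecule on its own. Ours, at B3LYP-D3(BJ)/def2-SVP on the set's geometries, are the bond orders (Wiberg, IAO basis) and the IAO charges.

What does the bond at the cyano carbon look like at the saddle point? The optimised structure has an N6-C5 distance of 1.55 Å at the transition state. For this bond, the forecast of 1.60 Å for N6-C5 is 0.05 Å longer than the calculated value and counts as a hit. Its partner in the exchange at the same carbon appears with an N3-C5 distance of 1.55 Å.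

What of the vinylic carbon? Here the calculation finds a C7-N3 distance of 1.76 Å. The forecast of 1.85 Å for C7-N3 is 0.09 Å longer than the calculated value and counts as a hit. The bond that breaks at this carbon shows an N6-C7 distance of 1.77 Å.

How much bonding do these distances carry? At the cyano carbon and the vinylic carbon, the bond order of N6-C5 at the transition state, 0.74, is larger than that of C7-N3, 0.60. Among the two breaking bonds, the bond order of N6-C7 at the transition state, 0.60, is smaller than that of N3-C5, 0.76.

How far has each bond come? For the forming pair, N6-C5 stands at 61% of its change in bond order at the transition state, and C7-N3 stands at 52% of its change in bond order. For the breaking pair, N3-C5 stands at 38% of its change in bond order, and N6-C7 stands at 48% of its change in bond order. At the vinylic carbon, at the transition state, C7-N3 and N6-C7 are about equally far along. The four shares give a synchronicity of 0.91 at the transition state. On average the four forming and breaking bonds stand at 50% of their change in bond order at the transition state. As to the place of the saddle point between the two sides, the blind forecast that the transition state would be central holds: the transition state is central.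

How do the two sides compare in energy? The computed balance is a reaction energy that comes to -2.5 kcal/mol. The way back has a reverse barrier above the separate products that comes to 79.4 kcal/mol.

How high is the climb in the forward direction? The exchange has a 76.9 kcal/mol barrier above the separate reactants. On that height, the blind forecast of 65.0 kcal/mol for the barrier lies 11.9 kcal/mol under the calculated value.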